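I start with the two molecules as drawn. One is `[CH2:2]=[N+:1]=[N-:8]`: a methylene end C2, a central N1 with a formal positive charge, a terminal N8 with a formal negative charge. The other is `C/[CH:4]=[CH:9]/CO`: a double bond between C4 and C9. C4 carries a methyl group. C9 carries a hydroxymethyl group. The two groups stand on opposite sides of the double bond.

Now the product, `C[C@H:4]1[N:8]=[N:1][CH2:2][C@@H:9]1CO`. I read the connections. C2 is joined to C9. N8 is joined to C4. So two bonds form: C2-C9 is a new bond, and N8-C4 is a new bond. No bond breaks. C9-C4 drops to a single bond. C2-N1 drops to a single bond. The formal charges are gone. The methyl group still sits on C4, next to N8. The hydroxymethyl group still sits on C9, next to C2. The product is a ring of five members.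

At the saddle point the reacting atoms C2, N1, N8, C4 and C9 form a ring of five atoms. I fix that and move on.

Now I need an energy, and an energy needs a convention. Here the level is B3LYP-D3(BJ)/def2-SVP in the gas phase and the energies are given in electronic energy, unless something else is named; a barrier is counted from the separated molecules. The saddle point and the minima on both sides were optimised at that level. Every other level is a single point on those same geometries.

What is open? How does the barrier respond when I go from the geometry's own level to each of the other four? And what are the barriers themselves?

I take the shifts one level at a time. I begin with the two levels of small basis. In electronic energy in the gas phase, the change from B3LYP-D3(BJ)/def2-SVP to M06-2X/6-31G(d)//B3LYP-D3(BJ)/def2-SVP moves the barrier, counted from the separated molecules, by 0.7 kcal/mol, which counts as about the same. Next one: in electronic energy in the gas phase, the change from B3LYP-D3(BJ)/def2-SVP to PBE0-D3(BJ)/def2-SVP//B3LYP-D3(BJ)/def2-SVP moves the barrier, counted from the separated molecules, by 0.6 kcal/mol, which counts as about the same.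

Then the two remaining levels. In electronic energy in the gas phase, the change from B3LYP-D3(BJ)/def2-SVP to ωB97M-V/def2-TZVP//B3LYP-D3(BJ)/def2-SVP raises the barrier, counted from the separated molecules, by 3.5 kcal/mol. And for the fourth, in electronic energy in the gas phase, the change from B3LYP-D3(BJ)/def2-SVP to ωB97X-D/6-311+G(d,p)//B3LYP-D3(BJ)/def2-SVP raises the barrier, counted from the separated molecules, by 3.4 kcal/mol.

That is what each change of level does. Now the heights, in the same order: on the geometries optimised at B3LYP-D3(BJ)/def2-SVP, the saddle point's and those of the minima on both sides, the barrier in electronic energy above the separated molecules in the gas phase comes to 14.1 kcal/mol at B3LYP-D3(BJ)/def2-SVP, 14.8 kcal/mol at M06-2X/6-31G(d), 13.5 kcal/mol at PBE0-D3(BJ)/def2-SVP, 17.6 kcal/mol at ωB97M-V/def2-TZVP and 17.5 kcal/mol at ωB97X-D/6-311+G(d,p).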